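Bonds to make and break, read off `C[O:5][CH3:3].[H]/[N:6]=[C:8](\C)OC>>CO[C:8](C)([NH:6][CH3:3])[O:5]C`: N6-C3, C8-O5 and C3-O5. Sorted by what happens to the bonds, this step stands with steps that start from two molecules, from a public data set, recomputed at one level, in which likewise a carbon-nitrogen bond forms, a carbon-oxygen bond forms, a carbon-oxygen bond breaks and a carbon-nitrogen double bond becomes a single bond. For the class it counts which bonds change and which of them share an atom, nothing else in the molecules; no member has more than 10 non-hydrogen atoms.

One molecule, `C[O:5][CH3:3]`, is dimethyl ether: O5 is a neutral oxygen carrying two methyl groups, and C3 is the carbon of one of them. The two methyl groups are alike as drawn; the label C3 simply marks the one that changes partner. The other molecule, `[H]/[N:6]=[C:8](\C)OC`, is methyl acetimidate. Its C8 has three neighbours, a methyl group, a methoxy group and N6, and the link to N6 is a double bond. N6 has two neighbours, C8 and one hydrogen. Neither molecule has a formal charge.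

C3 has three hydrogens and O5 around it, and C3-O5 is the bond that breaks. That same carbon takes N6 as its new neighbour: N6-C3 forms. O5 takes C8 as its new neighbour: C8-O5 forms, and C8-N6 drops to a single bond. Each end of that double bond picks up one new partner from the ether. At the saddle point the reacting atoms N6, C3, O5 and C8 form a ring of four atoms. In the product, `CO[C:8](C)([NH:6][CH3:3])[O:5]C`, C8 now bears two methoxy groups, its methyl group and N6, and N6 bears C8, its hydrogen and the methyl group of C3.

Measured from the separated molecules, the two barriers share one level, B3LYP-D3(BJ)/def2-SVP, which also gave geometries and harmonic frequencies; each gas counts as ideal, 1 atm, 298.15 K; in this class two molecules meet at the saddle point. The Gibbs free energy of activation is the electronic barrier plus the changes in zero-point energy and thermal enthalpy, plus the entropy term, which is minus the temperature times the change in entropy. This step has an electronic barrier of 74.2 kcal/mol; in free energy it stands at 85.0 kcal/mol: a correction of +10.8 kcal/mol. Taken alone the entropy term amounts to +12.1 kcal/mol; joining two freely moving molecules into one unit at the saddle point trades translation and rotation for vibration. 65 steps of the class are counted: their median correction is +12.3 kcal/mol, and four of five run from +10.7 kcal/mol to +14.0 kcal/mol; this step's correction lies inside that range. The rule to carry over: electronic barrier plus 12.3 kcal/mol gives the barrier in free energy, within 1.7 kcal/mol for at least four in five counted steps. This step's own sum, 86.5 kcal/mol, misses the computed 85.0 kcal/mol by 1.5 kcal/mol: inside the margin.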